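`O=[C:8]=[CH:9]Br.C1COC(C[CH:4]=[O:7])O1`

What does exchanging the bromine on C9 for a methyl group do to the step in which a ketene and an aldehyde close a ring, and what differs at its transition state? The bromo member joins `O=C=CBr` to `O=CCC1OCCO1`, and the methyl member joins `CC=C=O` to the same aldehyde. With labels, the two reactions are `O=[C:8]=[CH:9]Br.C1COC(C[CH:4]=[O:7])O1>>O=[C:8]1[C@@H:9](Br)[C@@H:4](CC2OCCO2)[O:7]1` and `C[CH:9]=[C:8]=O.C1COC(C[CH:4]=[O:7])O1>>C[C@@H:9]1[C:8](=O)[O:7][C@@H:4]1CC1OCCO1`. In both, C9-C4 forms and C8-O7 forms, while C9-C8, the carbon-carbon double bond of the ketene, drops to a single bond, as does C4-O7, the carbon-oxygen double bond of the aldehyde. A ring of C9, C4, O7 and C8 closes. The varied group sits on C9 itself, an atom that gains a bond in this step.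

Three questions are open. How high is the barrier with each group? Does the exchange show up at C9 alone, or also at the other reacting atoms? How evenly do the two new bonds form?

For the energies, unless something else is named, an energy here is an electronic energy at ωB97M-V/def2-TZVP on geometries from B3LYP-D3(BJ)/def2-SVP in the gas phase, and a barrier is counted from the separated molecules. In the calculation, from the bromo member to the methyl member the barrier in electronic energy above the separated molecules at ωB97M-V/def2-TZVP//B3LYP-D3(BJ)/def2-SVP in the gas phase goes up by 3.2 kcal/mol, from 19.9 kcal/mol to 23.1 kcal/mol. Beside that pair, the barrier in electronic energy above the separated molecules at B3LYP-D3(BJ)/def2-SVP in the gas phase for the methyl member, 19.2 kcal/mol, is higher than that for the bromo member, 15.3 kcal/mol.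

The two transition states come next. For these, the bond orders are of Wiberg's kind, in the IAO basis and the charges are IAO charges, at B3LYP-D3(BJ)/def2-SVP. Along the path, the transition state is early in both members. Of the quantities at the saddle point, the two members are about the same in the mean share of their change in bond order that the two forming bonds have made, the charge on C8 and the charge on C4, all at the transition state.

The exchanged group stands on C9, one end of the forming C9-C4 bond. What charge sits there? In the computed structures, the charge on C9 at the transition state of the methyl member, -0.26 e, is more positive than that at the transition state of the bromo member, -0.37 e. The other new bond, C8-O7, ends on the oxygen of the aldehyde. At that atom, the charge on O7 at the transition state of the methyl member, -0.43 e, is more negative than that at the transition state of the bromo member, -0.38 e. As for the evenness of the two bonds, the synchronicity at the transition state of the methyl member, 0.91, is larger than that at the transition state of the bromo member, 0.81.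

The step ends at the ring products `O=C1O[C@H](CC2OCCO2)[C@@H]1Br` and `C[C@@H]1C(=O)O[C@@H]1CC1OCCO1`. For that end point, the calculation has it that the reaction energy in electronic energy between the separate, relaxed molecules of the two sides at ωB97M-V/def2-TZVP//B3LYP-D3(BJ)/def2-SVP in the gas phase for the methyl member, -35.5 kcal/mol, is higher than that for the bromo member, -37.4 kcal/mol.

Does the charge on O7 at the transition state go along with the barrier in this pair?

In this pair the lower barrier in electronic energy above the separated molecules at ωB97M-V/def2-TZVP//B3LYP-D3(BJ)/def2-SVP in the gas phase goes with the less negative charge on O7 at the transition state.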